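Here is what I have: `Br[C:4]([CH:8]=[CH2:1])=[CH2:5].CCOC(=O)C[CH:7]=[O:2]>>CCOC(=O)C[C@@H:7]1[CH2:5][C:4](Br)=[CH:8][CH2:1][O:2]1`.

The forecaster's first thought was that the aldehyde carbonyl should be only modestly activated, the ester group being too remote to help. It reasoned that the bromine on an inner diene carbon should do little to speed things up.

The step drawn here, read from left to right, is a hetero-Diels-Alder reaction of a diene with a heterodienophile.

Partner A is `[CH2:1]=[CH:8][C:4](=[CH2:5])Br`, which bears C1, C4, C5 and C8, and partner B is `CCOC(=O)C[CH:7]=[O:2]`, which bears O2 and C7.

I read the labels before going on. C4 carries the bromine. C5 and C1 are the two ends of the diene. C7 is the aldehyde carbon and O2 is its oxygen. A methylene links C7 to the ester group. Two bonds form, C5-C7 and C1-O2. The drawn product holds a six-membered ring of O2, C1, C8, C4, C5 and C7. In that ring C4-C8 rises to a double bond. C5-C4 and C8-C1 drop to single bonds. C7-O2 drops to a single bond as well.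

The forecaster reasoned that an uncatalysed meeting of two such molecules should pay in enthalpy and again in entropy. It expected the free-energy barrier to carry both costs. It reasoned that the diene end should attack the electrophilic carbonyl carbon while the oxygen trailed. It expected C5-C7 to be fairly short at the transition state, and it expected C1-O2 to be noticeably longer. It pictured both bonds still beyond their final lengths, and it concluded that the transition state should sit midway between reactants and product.

Now I turn to the calculation. It locates a saddle point with a single imaginary frequency of 568i cm-1. The reacting atoms form a ring of six atoms there, and the path is endo. Along the path the bonds change in one stage.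

I start with the carbon side. The optimised structure has C5-C7 measuring 2.04 Å at the transition state, and the forecast of 2.05 Å for C5-C7 is 0.01 Å longer than the calculated value and counts as a hit.

Now the oxygen side. Here I find C1-O2 measuring 2.03 Å. The forecast of 2.25 Å for C1-O2 is 0.22 Å longer than the calculated value.

In the product I find C5-C7 measuring 1.54 Å at the product end of the path and C1-O2 measuring 1.41 Å.

Next, the frontier orbitals. The gap from the HOMO of partner A to the LUMO of partner B at B3LYP-D3(BJ)/def2-SVP, 5.7 eV, and the gap from the HOMO of partner B to the LUMO of partner A at B3LYP-D3(BJ)/def2-SVP, 5.9 eV, are about the same.

The bond orders are of Wiberg's kind, in the IAO basis and the charges are IAO charges, at B3LYP-D3(BJ)/def2-SVP. The two new bonds show a bond order of 0.47 for C5-C7 at the transition state and a bond order of 0.36 for C1-O2. The old framework shows a bond order of 1.39 for C4-C8, a bond order of 1.40 for C5-C4 and a bond order of 1.48 for C8-C1. At the carbonyl I read a bond order of 1.43 for C7-O2.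

Charge moves across too. Partner A has given up 0.17 e of charge at the transition state, and partner B has taken up 0.17 e of charge at the transition state.

Now progress along each forming bond. C5-C7 has covered 47% of the way to its product bond order at the transition state, and C1-O2 has covered 36% of the way to its product bond order. On average the two forming bonds stand at 42% of their change in bond order.

So where does the saddle point stand? The blind forecast that the transition state would be central holds: this is a central transition state.

Now the energy, and I commit to one convention. Energies are given in free energy (harmonic, 1 M) at ωB97X-D/def2-SVP//B3LYP-D3(BJ)/def2-SVP in the gas phase and a barrier is counted from the separated molecules, unless something else is named. The step as a whole comes to a -18.9 kcal/mol reaction energy in free energy (harmonic, 1 M) between the separate, relaxed molecules of the two sides at ωB97X-D/def2-SVP//B3LYP-D3(BJ)/def2-SVP in the gas phase.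

Last question: how high is the climb? One set of structures, the saddle point and the minima on both sides as optimised at B3LYP-D3(BJ)/def2-SVP, gives a barrier in free energy (harmonic, 1 M) above the separated molecules in the gas phase of 29.5 kcal/mol at B3LYP-D3(BJ)/def2-SVP, 39.2 kcal/mol at B3LYP/6-31G(d), 29.1 kcal/mol at B3LYP-D3(BJ)/6-31G(d), 37.2 kcal/mol at ωB97X-D/def2-TZVP and 33.2 kcal/mol at ωB97X-D/def2-SVP. The blind forecast of 33.0 kcal/mol for the barrier in free energy (harmonic, 1 M) above the separated molecules at ωB97X-D/def2-SVP//B3LYP-D3(BJ)/def2-SVP in the gas phase lies 0.2 kcal/mol under the calculated value and counts as a hit.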